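`CCC[C:7]#[N+:3][S-:4].CS[CH:6]=[CH2:1]>>CCC[C:7]1=[N:3][S:4][C@H:6](SC)[CH2:1]1`

`CCC[C:7]#[N+:3][S-:4].c1csc([CH:6]=[CH2:1])n1>>CCC[C:7]1=[N:3][S:4][C@@H:6](c2nccs2)[CH2:1]1`

Taken from left to right as drawn, the one reaction is a 1,3-dipolar cycloaddition of a nitrile sulfide to an alkene and so is the other.

One swap separates the two drawings: C6 carries a methylthio group in the methylthio member and a thiazol-2-yl group in the thiazol-2-yl member. Left-hand side, each member: two separate molecules. One is the nitrile sulfide, with a propyl chain on C7, C7 triple-bonded to N3 and N3 bonded to S4, a formal plus on N3 and a formal minus on S4. The other is an alkene, C6 double-bonded to the methylene end C1. Right-hand side, each member: one molecule, a five-membered ring running C7, N3, S4, C6, C1. New on the right in both members: C7-C1 and S4-C6, so two bonds form and the ring closes. Gone from the drawing: the third bond of C7-N3, which is double in the ring; the second bond of C1-C6, which drops to a single bond; and the two formal charges. Worth keeping: the changed group stands directly on C6, an atom whose bonds change, on the left-hand side and on the right-hand side, where C6 is the ring carbon bonded to S4. The methylthio group is attached through its sulfur, the thiazol-2-yl group through the ring carbon between its ring nitrogen and ring sulfur.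

Both reaction energies are defined alike: the difference between the separate, relaxed molecules of the two sides, with the left-hand side subtracted; lower means more negative or less positive, and a lower member is named only where the two differ by more than 1.0 kcal/mol; what is compared throughout is the reaction energy at B3LYP-D3(BJ)/def2-SVP in the gas phase; the structures of reactants and products were optimised once, at B3LYP-D3(BJ)/def2-SVP, and their harmonic frequencies come from that level too; in the free energies the temperature is 298.15 K and each molecule is an ideal gas at 1 atm; where two molecules become one, the free motion of two is traded for vibration in one, and the entropy so lost puts the reaction energy in free energy above the electronic one.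

In electronic energy the reaction energy of the methylthio member is -45.5 kcal/mol and that of the thiazol-2-yl member -42.0 kcal/mol: a difference of 3.5 kcal/mol, and the methylthio member lies lower.

Taken in free energy, the reaction energy is -27.2 kcal/mol in the methylthio member's case and -25.0 kcal/mol in the thiazol-2-yl member's, so that the methylthio member lies 2.2 kcal/mol lower.

On paper, the thiazol-2-yl member's reaction forwards and the methylthio member's backwards add up to an exchange, whose energy is the thiazol-2-yl member's reaction energy less the methylthio member's.

The step from electronic energy to free energy changes the reaction energy of the methylthio member by +18.3 kcal/mol and that of the thiazol-2-yl member by +17.0 kcal/mol: the difference goes from +3.5 kcal/mol to +2.2 kcal/mol, a change of 1.3 kcal/mol.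

Within the class (1,131 counted pairs from 621 reactions), the median shift of a reaction energy is 17.4 kcal/mol in size, the median change of a difference 0.7 kcal/mol; eight in ten differences change by 1.4 kcal/mol or less; for the 879 pairs that can be ranked in electronic energy, the ranking in free energy is the same in 802, reversed in none and too close to call in 77; this pair is part of that count.

Looking ahead to the next pair of this class, carry the difference in electronic energy over unchanged; eight times out of ten the difference in free energy lies within 1.4 kcal/mol of that; the lower member stays the lower in 802 of 879 pairs that can be ranked; the 0.7 kcal/mol of a difference compares with 17.4 kcal/mol for a reaction energy on its own: at least double; agreement between the two settings is counted; the accuracy of the harmonic treatment is a separate matter.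

Carried over unchanged, this pair's difference would be off by 1.3 kcal/mol, within the 1.4 kcal/mol allowed; in electronic energy as in free energy, the lower reaction energy belongs to the methylthio member.

How often such an estimate holds was counted on some computed cases of the class; for further cases it may hold less often.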